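Take the two molecules on the left as you find them drawn. What sits at the reacting atoms of `CO[B:1](OC)[CH2:2][C:5]#[CH:8]`? Boron B1 bears two methoxy groups and the methylene carbon C2, and C2 is attached to C5, one end of a terminal triple bond whose other end is C8, a carbon with one hydrogen. And in `CC(C)[CH:3]=[O:7]`? This is an aldehyde: C3 carries an isopropyl group and one hydrogen, and O7 is its carbonyl oxygen. Here is the whole step: `CO[B:1](OC)[CH2:2][C:5]#[CH:8].CC(C)[CH:3]=[O:7]>>CO[B:1](OC)[O:7][C@@H:3](C(C)C)[CH:8]=[C:5]=[CH2:2]`.

As drawn, from left to right, this step is a propargylboration of an aldehyde, in which the far end of the triple bond takes the carbonyl carbon over a ring of six.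

Which bonds do you find new on the product side? C8-C3 forms, joining the two molecules through carbon, and B1-O7 forms, joining them through boron and oxygen. Which bond is gone? C2-B1 breaks, so C2 ends as a terminal methylene with no boron on it. What becomes of the carbon chain? C5-C2 rises to a double bond, and C8-C5, a triple bond on the left, is a double bond on the right, so C2, C5 and C8 make up an allene with C5 at its centre. The carbonyl bond O7-C3 drops to a single bond. And the product? `[CH2:2]=[C:5]=[CH:8][C@@H:3]([O:7][B:1](OC)OC)C(C)C` is one molecule, in which B1 carries three oxygen atoms. Neither reactant has a stereocentre, and C3 is drawn as one here.

Everything here is at B3LYP-D3(BJ)/def2-SVP in the gas phase, the geometries and harmonic frequencies too; throughout this class two molecules become one; a reaction energy here is the product side's energy less the reactant side's, taken between the separate, relaxed molecules of the two sides. For this step the calculation gives a reaction energy of -48.0 kcal/mol in electronic energy and of -44.8 kcal/mol with zero-point energy: its correction is +3.2 kcal/mol. Every vibration keeps some energy even at absolute zero, its zero-point energy; one molecule made from two has more vibrations than the two had together. Whatever the class, over 22,029 computed steps in which two molecules become one, the largest with 28 non-hydrogen atoms, around a median of +4.5 kcal/mol, four in five of the corrections lie from +3.4 kcal/mol to +5.6 kcal/mol; for a similar step of a class not counted here: add 4.5 kcal/mol to its electronic reaction energy; margin 1.1 kcal/mol. That count is mostly of cycloadditions, though, and a whole class of any kind can lie outside its margin. Counting this class alone, 34 steps give a median correction of +3.6 kcal/mol, four in five between +3.1 kcal/mol and +4.2 kcal/mol; this step's own correction lies inside that range. Knowing the class sharpens the estimate: add 3.6 kcal/mol to the electronic reaction energy of a further step to reach the one with zero-point energy, margin 0.6 kcal/mol, as far as that range reaches from the median; both margins are on the correction between the two kinds of energy, neither on the level's own error. Here the rule by the count of molecules yields -43.5 kcal/mol and the calculation -44.8 kcal/mol: a gap of 1.3 kcal/mol, outside that rule's margin of 1.1 kcal/mol. The class's rule, worked likewise: -48.0 kcal/mol plus 3.6 kcal/mol gives -44.4 kcal/mol, 0.4 kcal/mol from the computed -44.8 kcal/mol, inside the class's margin of 0.6 kcal/mol; on this step the class's rule is the closer of the two.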